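Let us put the step on the board: `Clc1ccc([N:9]=[N+:8]=[N-:1])cc1.CO[CH:4]=[CH2:7]>>CO[C@H:4]1[N:1]=[N:8][N:9](c2ccc(Cl)cc2)[CH2:7]1`. On the left, the azide carries its chlorophenyl ring on N9, with the chlorine across that ring from N9; N8 stands in the middle of the chain and N1 at its end. In the alkene, C4 bears the methoxy group, with the oxygen bonded directly to C4, and C7 is the methylene end. On the right, N9 still carries the ring, C4 still bears the methoxy group, and C7 now sits between C4 and N9. Two bonds form: N9-C7 and N1-C4. C7-C4 drops to a single bond. N9-N8 drops to a single bond as well. The product holds a ring of five atoms: C4, N1, N8, N9 and C7.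

The step drawn here, read from left to right, is a 1,3-dipolar cycloaddition of an azide to an alkene.

At the saddle point, the reacting atoms form a ring of five atoms. We take that saddle point and the minima on both sides as optimised at B3LYP-D3(BJ)/def2-SVP in gas phase, and every other level on our board is a single point on those structures. So we have three questions. How high is the saddle point above the separated molecules? What is the energy of the step from one side to the other? And how far do these numbers differ from level to level?

Energies are given in electronic energy at B3LYP-D3(BJ)/def2-SVP in the gas phase and a barrier is counted from the separated molecules, unless something else is named. The calculation finds a 17.3 kcal/mol barrier in electronic energy above the separated molecules at B3LYP-D3(BJ)/def2-SVP in the gas phase. For the whole step we write down a reaction energy that comes to -26.2 kcal/mol in electronic energy between the separate, relaxed molecules of the two sides at B3LYP-D3(BJ)/def2-SVP in the gas phase.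

Now we keep the functional and swap the basis set, which brings us to B3LYP-D3(BJ)/6-31G(d). On our structures this single point yields a 15.3 kcal/mol barrier in electronic energy above the separated molecules at B3LYP-D3(BJ)/6-31G(d)//B3LYP-D3(BJ)/def2-SVP in the gas phase. The whole step comes out with a reaction energy that comes to -28.2 kcal/mol in electronic energy between the separate, relaxed molecules of the two sides at B3LYP-D3(BJ)/6-31G(d)//B3LYP-D3(BJ)/def2-SVP in the gas phase. In electronic energy in the gas phase, the change from B3LYP-D3(BJ)/def2-SVP to B3LYP-D3(BJ)/6-31G(d)//B3LYP-D3(BJ)/def2-SVP lowers the barrier, counted from the separated molecules, by 2.0 kcal/mol.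

Next we keep the basis set of the geometry's level and swap the functional, which brings us to PBE0-D3(BJ)/def2-SVP. Here we write down a 17.5 kcal/mol barrier in electronic energy above the separated molecules at PBE0-D3(BJ)/def2-SVP//B3LYP-D3(BJ)/def2-SVP in the gas phase. Beside it goes a reaction energy that comes to -33.8 kcal/mol in electronic energy between the separate, relaxed molecules of the two sides at PBE0-D3(BJ)/def2-SVP//B3LYP-D3(BJ)/def2-SVP in the gas phase. In electronic energy in the gas phase, the change from B3LYP-D3(BJ)/def2-SVP to PBE0-D3(BJ)/def2-SVP//B3LYP-D3(BJ)/def2-SVP moves the barrier, counted from the separated molecules, by 0.2 kcal/mol: the two values count as about the same.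

The last single point differs from the geometry's level in both functional and basis set, and it yields a 26.2 kcal/mol barrier in electronic energy above the separated molecules at M06-2X/def2-TZVP//B3LYP-D3(BJ)/def2-SVP in the gas phase. For the whole step we note a reaction energy that comes to -26.1 kcal/mol in electronic energy between the separate, relaxed molecules of the two sides at M06-2X/def2-TZVP//B3LYP-D3(BJ)/def2-SVP in the gas phase. In electronic energy in the gas phase, the change from B3LYP-D3(BJ)/def2-SVP to M06-2X/def2-TZVP//B3LYP-D3(BJ)/def2-SVP raises the barrier, counted from the separated molecules, by 8.9 kcal/mol.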